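Structures first, then I commit to each step. The reaction as drawn is `c1ccc([C:6]#[N+:7][S-:5])cc1.C/[CH:3]=[CH:1]\c1ccoc1>>C[C@H:3]1[S:5][N:7]=[C:6](c2ccccc2)[C@H:1]1c1ccoc1`.

I read the left partner. C6 carries a phenyl ring. C6 is triple-bonded to N7, and N7 is bonded to S5. The three atoms C6, N7 and S5 form a chain. N7 has a formal plus charge and S5 has a formal minus charge. Now the right partner. C1 and C3 share a double bond. C1 carries a furan ring, attached through a ring carbon that has no bond to the ring oxygen. C3 carries a methyl group. Each of C1 and C3 also has one hydrogen.

The right side of the arrow holds a five-membered ring with one sulfur, one nitrogen and three carbons. In that drawing, S5 is bonded to N7 and C3, and C6 is bonded to N7 and C1. The phenyl ring stays on C6, the furan ring stays on C1 and the methyl group stays on C3. So two bonds must form: C6-C1 and S5-C3. C6-N7 is drawn triple on the left and double on the right. C1-C3 is drawn double on the left and single on the right. The formal charges on N7 and S5 are gone from the drawing on the right.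

The step drawn here, read from left to right, is a 1,3-dipolar cycloaddition of a nitrile sulfide to an alkene.

Now I need energies and bond orders. What follows is electronic energy at B3LYP-D3(BJ)/def2-SVP in the gas phase, with each barrier counted from the complex of the two partners, wherever nothing else is named. The charges are IAO charges and the bond orders are of Wiberg's kind, in the IAO basis.

I take the path from the reactant end. The atoms to watch are C6 and C1, then S5 and C3. 25% into the stretch of the path in which the bonds change, the electronic energy at B3LYP-D3(BJ)/def2-SVP in the gas phase stands at 14.6 kcal/mol above the complex of the two partners; C6-C1 is 2.43 Å long (bond order 0.13), S5-C3 is 2.72 Å long (0.17).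

Where does the transition state lie? The transition state lies at 41% of the stretch of the path in which the bonds change.

How high is the barrier? The calculation gives a 17.0 kcal/mol barrier in electronic energy above the complex of the two partners at B3LYP-D3(BJ)/def2-SVP in the gas phase. Beside it stands an 18.3 kcal/mol barrier in electronic energy above the complex of the two partners at ωB97M-V/def2-TZVP//B3LYP-D3(BJ)/def2-SVP in the gas phase.

Is the transition state early or late? Early or late is judged here by the bond orders: on average the two forming bonds have come 34% of their way at the transition state (early under 40%, late over 60%), which makes it early; the place on the way, in per cent of the stretch, is a second measure.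

The path runs in one stage.

I return to C6-C1 and S5-C3 beyond the transition state. 98% into the stretch of the path in which the bonds change, the electronic energy at B3LYP-D3(BJ)/def2-SVP in the gas phase stands at 14.5 kcal/mol below the complex of the two partners; C6-C1 is 1.58 Å long (bond order 0.93), S5-C3 is 2.06 Å long (0.88). At 98% of that stretch the path is not yet at its end: the energy there lies 16.3 kcal/mol above the minimum at the product end of the path. The calculation finds a reaction energy that comes to -30.8 kcal/mol in electronic energy between the minima at the two ends of the path at B3LYP-D3(BJ)/def2-SVP in the gas phase. This step's reaction energy is better taken from ωB97M-V/def2-TZVP, which on the same geometries gives -41.8 kcal/mol.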